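The bonds to be made and broken stand in the reaction as drawn, `c1cc(/[CH:3]=[CH:8]/[CH2:7][N:4]=[N+:5]=[N-:1])ccn1>>c1cc([C@@H:3]([N:1]=[N+:5]=[N-:4])[CH:8]=[CH2:7])ccn1`: N1-C3 has to be made and N4-C7 has to be broken. As drawn, from left to right, this step is a [3,3]-sigmatropic shift of an allylic azide (Winstein rearrangement). The reactant is an open-chain azide that carries a pyridine ring. That ring has six members, one of them nitrogen, and the side chain stands on the ring carbon opposite this nitrogen. The chain begins at C3, a carbon that bears one hydrogen and is joined to the ring. C8-C3 is drawn as a double bond, with the ring and C7 trans across it. C8 bears one hydrogen, and C7 is a methylene carbon that holds N4. From N4 the azide group runs on through N5 to N1, an unbranched sequence of three nitrogens drawn with two double bonds, a formal positive charge on N5 and a formal negative charge on N1. The ring carries no substituent other than this side chain, and the chain has no branch. The atoms that form the new bond stand at the two ends of the sequence N1, N5, N4, C7, C8, C3. In the product, `[CH2:7]=[CH:8][C@H:3]([N:1]=[N+:5]=[N-:4])c1ccncc1`, N1-C3 is the new bond, N4-C7 is lost, C7-C8 rises to a double bond and C8-C3 drops to a single bond. C3 now bears the ring, one hydrogen, N1 and C8, four different groups, and it is drawn as a stereocentre of one configuration. C7 is now the methylene end of a vinyl group, and N4 is the free end of the azide group, with the formal negative charge. On geometries from B3LYP-D3(BJ)/def2-SVP throughout: electronic energies in the gas phase, with barriers from the reactant at its lowest located minimum. This step's barrier is 26.0 kcal/mol at B3LYP-D3(BJ)/def2-SVP and 28.4 kcal/mol at ωB97M-V/def2-TZVP: it moves by +2.4 kcal/mol. For that change the class's median is +2.5 kcal/mol over 54 steps computed alike; eight of ten lie between +2.2 kcal/mol and +3.3 kcal/mol; this step lies inside that span. A next step of this class computed alike: its barrier at B3LYP-D3(BJ)/def2-SVP plus the class's median, give or take 0.8 kcal/mol, is what to expect at ωB97M-V/def2-TZVP: it held in eight of ten or more of these steps. This step's own sum, 28.5 kcal/mol, misses its barrier at ωB97M-V/def2-TZVP by 0.1 kcal/mol: within the allowance; with nothing added the two barriers lie 2.4 kcal/mol apart; this step is one of the 54 steps counted.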